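A: Two bonds are at stake in `N#C[C@H:8]([O:4][CH:2]=[CH2:3])[CH:7]=[CH2:9]>>N#C/[CH:8]=[CH:7]\[CH2:9][CH2:3][CH:2]=[O:4]`: C3-C9 forms and O4-C8 breaks.

B: And the rest of the drawing?

A: C2-O4 rises to a double bond, C8-C7 rises to a double bond, C3-C2 drops to a single bond and C7-C9 drops to a single bond. The cyano group stays on C8 throughout. As drawn, from left to right, this step is a Claisen-type [3,3]-sigmatropic rearrangement of an allyl vinyl or allyl aryl ether, sulfide or amine.

B: What do the reacting atoms look like at the saddle point?

A: They form a ring of six atoms, in a chair.

B: Then three questions are open. How high is that saddle point, how far does the number move from one kind of energy to the next, and from where is it counted?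

A: Start with the convention: unless the sentence names something else, read every energy as electronic energy at ωB97M-V/def2-TZVP on geometries from B3LYP-D3(BJ)/def2-SVP in the gas phase and every barrier as measured from the reactant at its lowest located minimum. On that footing the calculation finds a barrier of 28.0 kcal/mol in electronic energy above the reactant at its lowest located minimum at ωB97M-V/def2-TZVP//B3LYP-D3(BJ)/def2-SVP in the gas phase.

B: Add the zero-point energy.

A: That brings a barrier of 27.0 kcal/mol in electronic energy with zero-point energy above the reactant at its lowest located minimum at ωB97M-V/def2-TZVP//B3LYP-D3(BJ)/def2-SVP in the gas phase.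

B: Enthalpy next?

A: Next stands a barrier of 26.5 kcal/mol in enthalpy above the reactant at its lowest located minimum at ωB97M-V/def2-TZVP//B3LYP-D3(BJ)/def2-SVP in the gas phase.

B: And free energy?

A: The harmonic treatment yields a barrier of 28.0 kcal/mol in free energy (harmonic, 1 atm) above the reactant at its lowest located minimum at ωB97M-V/def2-TZVP//B3LYP-D3(BJ)/def2-SVP in the gas phase.

B: What is the other treatment of the low modes?

A: After Grimme, each vibration's entropy lies between that of a harmonic oscillator and that of a free rotor, closer to the rotor the softer the vibration, while zero-point energy and enthalpy stay harmonic. Applied to this saddle point, it yields a barrier of 27.7 kcal/mol in free energy (low modes after Grimme, 1 atm) above the reactant at its lowest located minimum at ωB97M-V/def2-TZVP//B3LYP-D3(BJ)/def2-SVP in the gas phase.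

B: And the standard state?

A: Harmonic treatment at the other standard state yields a barrier of 28.0 kcal/mol in free energy (harmonic, 1 M) above the reactant at its lowest located minimum at ωB97M-V/def2-TZVP//B3LYP-D3(BJ)/def2-SVP in the gas phase. Grimme's treatment there yields a barrier of 27.7 kcal/mol in free energy (low modes after Grimme, 1 M) above the reactant at its lowest located minimum at ωB97M-V/def2-TZVP//B3LYP-D3(BJ)/def2-SVP in the gas phase.

B: How do these shifts look at the level of the geometries?

A: At B3LYP-D3(BJ)/def2-SVP in the gas phase, enthalpy in place of electronic energy lowers the barrier, counted from the reactant at its lowest located minimum, by 1.5 kcal/mol. At B3LYP-D3(BJ)/def2-SVP in the gas phase, free energy (low modes after Grimme, 1 M) in place of electronic energy moves the barrier, counted from the reactant at its lowest located minimum, by 0.3 kcal/mol: the two values count as about the same.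

B: Every figure so far starts from the reactant at its lowest located minimum. Is there another zero?

A: The minimum at the reactant end of the path is a starting point of its own. Counted from there, the calculation has a barrier of 28.3 kcal/mol in electronic energy above the minimum at the reactant end of the path at ωB97M-V/def2-TZVP//B3LYP-D3(BJ)/def2-SVP in the gas phase.

B: And where does the step lead?

A: The step has a reaction energy of -24.3 kcal/mol in electronic energy between the minima at the two ends of the path at ωB97M-V/def2-TZVP//B3LYP-D3(BJ)/def2-SVP in the gas phase. The geometry level gives a reaction energy of -25.7 kcal/mol in electronic energy between the minima at the two ends of the path at B3LYP-D3(BJ)/def2-SVP in the gas phase.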